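`C/[CH:10]=[CH:9]\OC(F)(F)F.Clc1ccc([C:1](=[O:6])[O:5][OH:3])cc1>>C[C@H:10]1[C@@H:9](OC(F)(F)F)[O:3]1.Clc1ccc([C:1]([OH:6])=[O:5])cc1`

`C/[CH:10]=[CH:9]\OC(F)(F)F.C1CC1[C:1](=[O:6])[O:5][OH:3]>>C[C@H:10]1[C@@H:9](OC(F)(F)F)[O:3]1.C1CC1[C:1]([OH:6])=[O:5]`

One class holds both reactions shown: taken from left to right as drawn, either one is an epoxidation of an alkene by a peracid (the Prilezhaev reaction).

Same in both members: the left-hand side holds one alkene, its two carbons C10 and C9 joined by a double bond, with a methyl group on C10 and a trifluoromethoxy group on C9. Beside it stands a peracid, in which C1 carries O6 as its carbonyl oxygen and also the chain O5, O3, H3. The right-hand side holds an epoxide and a carboxylic acid. The epoxide is a three-membered ring with one oxygen in it. That oxygen is O3, bonded to both C9 and C10, and the acid is built on C1. New on the right are C10-O3, C9-O3 and H3-O6. Gone are O3-H3 and O3-O5. C10-C9 drops to a single bond, C1-O6 drops to a single bond, and O5-C1 rises to a double bond.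

The one change between the members is the group on C1: the 4-chlorophenyl group in the 4-chlorophenyl member, the cyclopropyl group in the cyclopropyl member. C1 is itself an atom whose bonds change, so on each side the group sits directly on such an atom. On the left, O5 stands between C1 and O3. On the right, the group belongs to the acid, a separate molecule from the epoxide, and no bonds link it to C9, C10 or O3. In the 4-chlorophenyl group the chlorine stands para to C1, further off.

What is compared throughout is the electronic reaction energy in the gas phase; two reaction energies within 1.0 kcal/mol of each other are too close to call; otherwise the more negative one is named as the lower; one definition serves both members: right-hand side less left-hand side, taken between the separate, relaxed molecules of the two sides; the four numbers rest on the structures optimised at B3LYP-D3(BJ)/def2-SVP.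

Taken at B3LYP/def2-SVP, the reaction energy is -52.0 kcal/mol in the 4-chlorophenyl member's case and -50.9 kcal/mol in the cyclopropyl member's; the 4-chlorophenyl member's reaction energy is the lower of the two, by 1.1 kcal/mol.

The reaction energies at B3LYP-D3(BJ)/def2-SVP are -51.9 kcal/mol (the 4-chlorophenyl member) and -50.9 kcal/mol (the cyclopropyl member), 1.0 kcal/mol from each other: no lower member is named.

The cyclopropyl member's reaction energy less the 4-chlorophenyl member's equals the energy of an exchange on paper, in which the cyclopropyl member's reaction runs forwards and the 4-chlorophenyl member's backwards.

The shifts from B3LYP/def2-SVP to B3LYP-D3(BJ)/def2-SVP are +0.1 kcal/mol (the 4-chlorophenyl member) and 0.0 kcal/mol (the cyclopropyl member); the difference was +1.1 kcal/mol and becomes +1.0 kcal/mol: a change of 0.1 kcal/mol.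

The count for this class covers 570 pairs built from 412 reactions: signs aside, the median is 0.1 kcal/mol for a reaction energy's shift and 0.1 kcal/mol for a difference's change, and 0.2 kcal/mol bounds the change in eight pairs out of ten; for the 315 pairs that can be ranked at B3LYP/def2-SVP, the ranking at B3LYP-D3(BJ)/def2-SVP is the same in 309, reversed in none and too close to call in 6; this pair is part of that count.

For a pair of the class that was not counted, the difference at B3LYP/def2-SVP serves as the estimate at B3LYP-D3(BJ)/def2-SVP, to within 0.2 kcal/mol eight times out of ten; the ranking is kept in 309 of 315 ranked pairs; for a single reaction energy the median shift, 0.1 kcal/mol, is not above the 0.1 kcal/mol by which a difference changes; the 0.2 kcal/mol reflects how the differences scatter, not how accurate either level is.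

For this pair the rule is off by 0.1 kcal/mol, a miss within the 0.2 kcal/mol that covers eight pairs in ten; and a ranking is possible at B3LYP/def2-SVP (the 4-chlorophenyl member lower) but not at B3LYP-D3(BJ)/def2-SVP.

How often such an estimate holds was counted on some computed cases of the class; for further cases it may hold less often.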